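Notes to self, starting at the reactant end of the path, with the two partners as drawn: `FC(F)(F)[C:2]#[N+:9][S-:7].CO[C@@H](C)[CH:3]=[O:4]>>CO[C@@H](C)[C@@H:3]1[C:2](C(F)(F)F)=[N:9][S:7][O:4]1`. The step drawn here, read from left to right, is a 1,3-dipolar cycloaddition of a nitrile sulfide to a carbonyl group. This way round is computed here as a rival to the other one; whether partners of these two kinds take it in an experiment is not said here.

Reading the left partner: C2 carries the trifluoromethyl group and is triple-bonded to N9. N9 bears the formal plus charge and S7 the formal minus charge. S7 has one neighbour, N9. So the unit C2, N9, S7 has C2 at one terminus and S7 at the other.

Reading the right partner: C3 is the carbonyl carbon, doubly bonded to O4, and it carries one hydrogen. Its other neighbour is a stereocentre with a methoxy group, a methyl group and a hydrogen. None of those groups is touched by the bonds drawn as changing.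

The product as drawn holds a five-membered ring. Its atoms run C3, C2, N9, S7, O4 and back to C3. Two bonds form, C2-C3 and S7-O4, and each joins an atom of one partner to an atom of the other. C3-O4 drops to a single bond. C2-N9 is drawn triple on the left and double on the right. The trifluoromethyl group stays on C2, the formal charges are gone on the right, and C3 is drawn there as a new stereocentre.

Conventions for these notes: energies are given in electronic energy at B3LYP-D3(BJ)/def2-SVP in the gas phase, unless something else is named, and a barrier is counted from the complex of the two partners. Also, the bond orders are of Wiberg's kind, in the IAO basis.

How far apart are C2 and C3, and S7 and O4, at a point on the climb? 27% into the stretch of the path in which the bonds change, the electronic energy at B3LYP-D3(BJ)/def2-SVP in the gas phase stands at 10.2 kcal/mol above the complex of the two partners; C2-C3 is 2.31 Å long (bond order 0.15), S7-O4 is 2.64 Å long (0.10).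

Where does the transition state lie? The transition state lies at 50% of the stretch of the path in which the bonds change.

How high is that saddle point? The calculation gives a barrier of 14.4 kcal/mol in electronic energy above the complex of the two partners at B3LYP-D3(BJ)/def2-SVP in the gas phase. Beside it stands a barrier of 14.9 kcal/mol in electronic energy above the complex of the two partners at ωB97M-V/def2-TZVP//B3LYP-D3(BJ)/def2-SVP in the gas phase.

How far have the two forming bonds come at the saddle point? The two forming bonds have made 38% of their change in bond order at the transition state, on average: by that measure (under 40% early, over 60% late) it is early; where it lies on the way, in per cent of the stretch, is another measure. The path has a single stage.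

And what do C2-C3 and S7-O4 look like past the saddle point? 99% into the stretch of the path in which the bonds change, the electronic energy at B3LYP-D3(BJ)/def2-SVP in the gas phase stands at 10.4 kcal/mol below the complex of the two partners; C2-C3 is 1.56 Å long (bond order 0.95), S7-O4 is 1.91 Å long (0.77).

The point at 99% of that stretch is not the path's end: its energy stands 6.7 kcal/mol above the minimum at the product end of the path. The step has a -17.1 kcal/mol reaction energy in electronic energy between the minima at the two ends of the path at B3LYP-D3(BJ)/def2-SVP in the gas phase. With the geometries unchanged, a better level, ωB97M-V/def2-TZVP, gives this step a reaction energy of -31.8 kcal/mol.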